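A: Take `O=[N+:8]([O-])[C@@:1](c1ccncc1)(C1CC1)[C:4](=[O:5])[O-:9]`. C1 carries four groups: the nitro group through N8, a pyridine ring, a cyclopropyl ring and the carboxylate carbon C4.

B: Go on to C4 and N8.

A: C4 holds O5, drawn double, and O9, drawn single with a negative charge. N8 is drawn positive, with one oxygen double-bonded and one negative.

B: Count the rings.

A: The pyridine ring has six atoms and the cyclopropyl ring has three.

B: Now the whole reaction as drawn.

A: Drawn in full, it runs `O=[N+:8]([O-])[C@@:1](c1ccncc1)(C1CC1)[C:4](=[O:5])[O-:9]>>[O:5]=[C:4]=[O:9].[O-][N+:8]([O-])=[C:1](c1ccncc1)C1CC1`. The left side is a single anion; the right side holds a neutral molecule and an anion.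

As drawn, from left to right, this step is a loss of carbon dioxide from a nitroacetate anion.

B: Name the bonds.

A: C4-C1 breaks. O9-C4 rises to a double bond, C1-N8 rises to a double bond, and the double bond from N8 to oxygen drops to a single bond. O5 is drawn double to C4 on both sides of the arrow.

B: Then C1 has three neighbours in `[O-][N+:8]([O-])=[C:1](c1ccncc1)C1CC1`: N8 and the two rings.

A: Yes, and N8 there has two oxygens, each drawn negative, while `[O:5]=[C:4]=[O:9]` holds C4 between O5 and O9. C1 is a stereocentre in the reactant and carries a double bond in that anion.

B: Lay the ground for the numbers.

A: For the numbers, what follows is electronic energy at B3LYP-D3(BJ)/ma-def2-SVP (with p functions on hydrogen) in a conductor-like polarizable continuum model of water, with each barrier counted from the minimum at the reactant end of the path, wherever nothing else is named; the geometries were optimised in that medium too. Bond orders are Wiberg bond orders in the IAO basis. Along the path the bonds change in one stage.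

B: Watch C4-C1 along the path, then. Where does it stand at the opening point of our look?

A: At 25% of the stretch of the path in which the bonds change, the electronic energy at B3LYP-D3(BJ)/ma-def2-SVP (with p functions on hydrogen) in a conductor-like polarizable continuum model of water is 4.9 kcal/mol above the minimum at the reactant end of the path, with C4-C1 at 1.78 Å (bond order 0.68).

B: Where does the transition state lie?

A: The transition state lies at 62% of the stretch of the path in which the bonds change.

B: How high is it?

A: The calculation gives a barrier of 9.7 kcal/mol in electronic energy above the minimum at the reactant end of the path at B3LYP-D3(BJ)/ma-def2-SVP (with p functions on hydrogen) in a conductor-like polarizable continuum model of water. Beside it stands a barrier of 14.2 kcal/mol in electronic energy above the minimum at the reactant end of the path at ωB97M-V/def2-TZVP//B3LYP-D3(BJ)/ma-def2-SVP (with p functions on hydrogen) in a conductor-like polarizable continuum model of water.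

B: How far has the breaking bond come at that saddle point?

A: At the transition state the breaking bond stands at 66% of its change in bond order; under 40% counts as early and over 60% as late, so it is late; the per cent of the stretch measures something else, the place on the way.

B: And C4-C1 past the transition state?

A: At 77% of the stretch of the path in which the bonds change, the electronic energy at B3LYP-D3(BJ)/ma-def2-SVP (with p functions on hydrogen) in a conductor-like polarizable continuum model of water is 8.9 kcal/mol above the minimum at the reactant end of the path, with C4-C1 at 2.37 Å (bond order 0.15). The path goes on beyond the point at 77% of that stretch: the energy there is still 9.5 kcal/mol above the minimum at the product end of the path. The step has a reaction energy that comes to -0.6 kcal/mol in electronic energy between the minima at the two ends of the path at B3LYP-D3(BJ)/ma-def2-SVP (with p functions on hydrogen) in a conductor-like polarizable continuum model of water. On the same geometries the more reliable ωB97M-V/def2-TZVP gives this step a reaction energy of +2.6 kcal/mol. In electronic energy the step is therefore uphill, not downhill.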